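Start with what you can read straight off the drawing: `O=[C:2]=[C:1](Cl)Cl` and `O=[C:9]=[C:3](Cl)Cl`. In one molecule, C1 carries two chlorines and is double-bonded to C2, which in turn carries the oxygen. In the other, C3 carries two chlorines and is double-bonded to C9, which carries the oxygen. So each reacting carbon has either a pair of chlorines on it or an oxygen on it, and the two molecules are drawn alike.

Now look at where they end up: `O=[C:2]1[C:1](Cl)(Cl)[C:9](=O)[C:3]1(Cl)Cl`. This product is a four-membered ring, and around it the carbonyl carbons alternate with the carbons that bear chlorines. All four chlorines and both oxygens stay on the carbons they started on.

Which bonds have to change? C1-C9 forms and C2-C3 forms. C1-C2 drops to a single bond, and so does C3-C9.

What would you expect from these structures alone? The forecaster reasoned that the carbon with the chlorines would be the electron-rich end of each molecule and that the carbonyl carbon would be the electron-poor end. It argued that the chlorines would pull density away from their carbon and blunt its nucleophilicity. The forecaster concluded that this would raise the barrier. It reasoned that attraction between the chlorinated fragments would already be counted in the starting complex, so that the barrier would gain nothing from it. The forecaster thought that two new bonds of the same type would still not close in step. It expected C1-C9 to change before C2-C3, with the second bond closing after the saddle point. It expected the transition state to be central. It also expected the path to run in two stages through a single transition state.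

Now put the drawing aside and turn to the calculation. The level is B3LYP-D3(BJ)/def2-SVP in the gas phase and the energies are given in electronic energy, unless something else is named; a barrier is counted from the complex of the two partners. By bond order is meant the Wiberg bond order in the IAO basis, by charge the IAO charge.

How high is the climb? The calculation gives a barrier in electronic energy above the complex of the two partners at B3LYP-D3(BJ)/def2-SVP in the gas phase that comes to 15.7 kcal/mol. Beside it stands a barrier in electronic energy above the complex of the two partners at ωB97M-V/def2-TZVP//B3LYP-D3(BJ)/def2-SVP in the gas phase that comes to 17.8 kcal/mol. As for the height, the blind forecast of 27.0 kcal/mol for the barrier in electronic energy above the complex of the two partners at B3LYP-D3(BJ)/def2-SVP in the gas phase was 11.3 kcal/mol too high.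

Where on the path does the transition state lie? The transition state lies at 17% of the stretch of the path in which the bonds change. The blind forecast that the transition state would be central does not hold: judged by how far the bond changes have come, the transition state is early.

Stay at that spot and look at C1-C9 and C2-C3. 17% into the stretch of the path in which the bonds change, the electronic energy at B3LYP-D3(BJ)/def2-SVP in the gas phase stands at 15.7 kcal/mol above the complex of the two partners; C1-C9 is 1.92 Å long (bond order 0.46), C2-C3 is 2.97 Å long (0.04).

Now move on toward the product end of the path and keep your eye on the same two bonds. 75% into that stretch the energy stands at 2.5 kcal/mol; C1-C9 is 1.54 Å long (bond order 0.88), C2-C3 is 2.06 Å long (0.51).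

Do the two new bonds change together or one after the other? You can compare the place where each of them reaches its midpoint. C1-C9 is half changed at 17% of the stretch of the path in which the bonds change, and C2-C3 is half changed at 69% of that stretch. On the sequence, the blind forecast that C1-C9 would change before C2-C3 along the path holds: along the path C2-C3 lags behind C1-C9.

And what shape does the whole path have? The forecast that the path would run in two stages holds: the path runs in two stages through a single transition state, with no minimum between them.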